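`O=[C:3]([N:6]=[N+:5]=[N-:9])[c:7]1ccccc1Cl`

On the left, the carbonyl carbon C3 carries its oxygen, the ring carbon C7 and the azide chain, bound through N6 and running on to N5 and N9. C7 belongs to a benzene ring, and the ring carbon next to it bears a chlorine atom. The step as drawn is `O=[C:3]([N:6]=[N+:5]=[N-:9])[c:7]1ccccc1Cl>>[N:9]#[N:5].O=[C:3]=[N:6][c:7]1ccccc1Cl`. The step drawn here, read from left to right, is a Curtius rearrangement. The left side is one molecule, the acyl azide of ortho-chlorobenzoic acid; in its chain N5 has a formal positive charge and N9 a formal negative one. The right side is two molecules, dinitrogen, made of N9 and N5, and ortho-chlorophenyl isocyanate, with every atom drawn neutral. Two bonds are gone: C7-C3 breaks, which takes the ring off the carbonyl carbon, and N6-N5 breaks, which parts dinitrogen from the chain. One bond is new: C7-N6 forms, joining the ring to nitrogen. C3-N6 rises to a double bond. N5-N9, drawn double on the left, is the triple bond of dinitrogen on the right. C3 ends with two neighbours, its oxygen and N6, each joined by a double bond, and N6 ends with two, C3 and C7. One set of geometries, optimised at B3LYP-D3(BJ)/def2-SVP, serves both levels; by reaction energy is meant the difference between the separate, relaxed molecules of the two sides; the energies are electronic, in the gas phase. For this step the calculation gives a reaction energy of -50.1 kcal/mol at B3LYP-D3(BJ)/def2-SVP and of -54.6 kcal/mol at B3LYP-D3(BJ)/def2-TZVP, a shift of -4.5 kcal/mol. Over 224 counted steps of this class, the median shift is -4.8 kcal/mol, with eight of ten between -5.4 kcal/mol and -4.5 kcal/mol; this step is among those counted and lies at the upper end of that span. As to a further step of the class, take 4.8 kcal/mol off its reaction energy at B3LYP-D3(BJ)/def2-SVP to estimate the one at B3LYP-D3(BJ)/def2-TZVP, allowing 0.6 kcal/mol, as far as that span reaches from the median; that margin is on the change of level alone. Applied to this step, the rule turns -50.1 kcal/mol into -54.9 kcal/mol (less 4.8 kcal/mol); the calculation at B3LYP-D3(BJ)/def2-TZVP has -54.6 kcal/mol; the two values lie 0.3 kcal/mol apart, inside the margin.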